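Let us start with what you can read off the two structures. On one side you have `[BH3-:1][NH3+:7]`, with boron and nitrogen joined by a single bond. Boron, B1, carries three hydrogens and a formal minus charge; nitrogen, N7, carries three hydrogens and a formal plus charge. Its partner is `[O:4]=[C:3](c1ccccn1)C(F)F`. There the carbonyl carbon C3 is double-bonded to O4 and carries two groups: a difluoromethyl group and a pyridine ring, joined through the ring carbon next to the ring nitrogen. The pyridine ring has six atoms.

Here is the step as drawn, with the reacting atoms labelled: `[BH3-:1][NH3+:7].FC(F)[C:3](c1ccccn1)=[O:4]>>[BH2:1][NH2:7].FC(F)[C@H:3](c1ccccn1)[OH:4]`. The step drawn here, read from left to right, is a transfer of two hydrogens from an amine borane to a carbonyl group. Now compare the two sides, atom by atom. H1 sits on B1 on the left and on C3 on the right. H7 sits on N7 on the left and on O4 on the right. So two bonds form, H7-O4 and H1-C3, and two break, H7-N7 and B1-H1, while C3-O4 drops to a single bond. You end up with C3 bearing four different groups, and with boron and nitrogen holding two hydrogens each.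

Now for the numbers: energies are given in electronic energy at B3LYP-D3(BJ)/def2-SVP in the gas phase, unless something else is named, and a barrier is counted from the complex of the two partners. For the bonds, charges are IAO charges and bond orders are Wiberg bond orders in the IAO basis.

Look at the four bonds around H7 and H1: 26% into the stretch of the path in which the bonds change, the electronic energy at B3LYP-D3(BJ)/def2-SVP in the gas phase stands at 6.4 kcal/mol above the complex of the two partners; H7-O4 is 1.60 Å long (bond order 0.13), H1-C3 is 1.73 Å long (0.16), H7-N7 is 1.05 Å long (0.76), B1-H1 is 1.26 Å long (0.76). Where does the transition state lie? The transition state lies at 43% of the stretch of the path in which the bonds change. How far have the bond changes come there? Judged by how far the bond changes have come at the transition state, 37% on average (under 40% early, over 60% late), the transition state is early; the per cent of the stretch says where it lies on the way, which is another measure. How high is that saddle point? The calculation finds an 8.5 kcal/mol barrier in electronic energy above the complex of the two partners at B3LYP-D3(BJ)/def2-SVP in the gas phase. Beside it stands an 11.7 kcal/mol barrier in electronic energy above the complex of the two partners at ωB97M-V/def2-TZVP//B3LYP-D3(BJ)/def2-SVP in the gas phase.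

Now turn to the order of the bond changes. Do H7-O4 and H7-N7 change together or one after the other? Along the path H7-O4 and H7-N7 change together. And how does B1-H1 stand against those two at the saddle point? At the transition state, H7-O4 is less advanced than B1-H1, and B1-H1 is further along than H7-N7 at the transition state. The path has a single stage.

Go on past the saddle point and look again at H7 and H1: 99% into the stretch of the path in which the bonds change, the electronic energy at B3LYP-D3(BJ)/def2-SVP in the gas phase stands at 12.2 kcal/mol below the complex of the two partners; H7-O4 is 0.97 Å long (bond order 0.80), H1-C3 is 1.11 Å long (0.84), H7-N7 is 1.97 Å long (0.07), B1-H1 is 1.88 Å long (0.07). At 99% of that stretch the path is not yet at its end: the energy there lies 7.4 kcal/mol above the minimum at the product end of the path. The step has a -19.6 kcal/mol reaction energy in electronic energy between the minima at the two ends of the path at B3LYP-D3(BJ)/def2-SVP in the gas phase.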